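At the reactant end of the path sits the ylide on the left of this scheme: `C/[C:10]([CH3:7])=[C:1](\C)[CH-:5][N+:2]#[C:9]c1ccc(Br)cc1>>C[C:10](=[CH2:7])/[C:1](C)=[CH:5]\[N:2]=[CH:9]\c1ccc(Br)cc1`. Read the left side atom by atom. C9 carries the bromophenyl ring, with the bromine para, and is triply bonded to N2, which holds the formal positive charge. N2 is joined to C5, a carbon with one hydrogen and the formal negative charge. C5 is joined to C1, and C1 is double-bonded to C10. C1 carries one methyl group and C10 carries two. One of those two is C7, and H7 is one of its three hydrogens.

Now read the right side. The former H7 sits on C9, and C7 has become a methylene end, double-bonded to C10. C1 is double-bonded to C5, C9 is double-bonded to N2, and both formal charges are gone. The chain linking the old and the new carbon of H7 runs C7, C10, C1, C5, N2, C9, which makes six atoms.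

The step drawn here, read from left to right, is a [1,6] shift of hydrogen from a methyl group, cis to the dipole on the far carbon of the vinyl group, to the nitrile carbon of a C-vinyl nitrile ylide, giving a 2-azatriene.

The drawing asks for one bond to form and one to break: H7-C9 forms and H7-C7 breaks. Along the chain, C7-C10 rises to a double bond, C1-C5 rises to a double bond, and C10-C1 drops to a single bond.

For energies and distances we turn to the calculation. What follows is electronic energy at B3LYP-D3(BJ)/def2-SVP in the gas phase, with each barrier counted from the minimum at the reactant end of the path, wherever nothing else is named. Bond orders are Wiberg bond orders in the IAO basis.

Now watch H7 with C7 and C9, its old and new partners. 23% into the stretch of the path in which the bonds change, the electronic energy at B3LYP-D3(BJ)/def2-SVP in the gas phase stands at 5.7 kcal/mol above the minimum at the reactant end of the path; H7-C9 is 1.92 Å long (bond order 0.09), H7-C7 is 1.13 Å long (0.85).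

Where does the transition state lie? The transition state comes at 58% of the stretch of the path in which the bonds change.

What I want next from any reaction is a height. How high is the climb to that transition state? The calculation gives a 9.0 kcal/mol barrier above the minimum at the reactant end of the path, in electronic energy at B3LYP-D3(BJ)/def2-SVP in the gas phase. Beside it stands a 13.3 kcal/mol barrier above the minimum at the reactant end of the path, in electronic energy at ωB97M-V/def2-TZVP//B3LYP-D3(BJ)/def2-SVP in the gas phase.

And how far have the two bonds changed at the transition state? The two forming and breaking bonds have made 39% of their change in bond order at the transition state, on average: by that measure (under 40% early, over 60% late) it is early; where it lies on the way, in per cent of the stretch, is another measure. Along the path the bonds change in one stage.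

On the product side of the transition state, look again at H7, C7 and C9. 97% into the stretch of the path in which the bonds change, the electronic energy at B3LYP-D3(BJ)/def2-SVP in the gas phase stands at 7.8 kcal/mol below the minimum at the reactant end of the path; H7-C9 is 1.10 Å long (bond order 0.87), H7-C7 is 1.99 Å long (0.05).

The path goes on beyond the point at 97% of that stretch: the energy there is still 14.2 kcal/mol above the minimum at the product end of the path. The calculation puts the whole step at a -22.0 kcal/mol reaction energy between the minima at the two ends of the path, in electronic energy at B3LYP-D3(BJ)/def2-SVP in the gas phase.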